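Take the reaction as drawn, and read off which groups stand at its reacting atoms: `[CH:5]#[N+:6][O-:1].C=CCN1C(=O)[CH:8]=[CH:4]C1=O>>C=CCN1C(=O)[C@@H:8]2[CH:5]=[N:6][O:1][C@@H:4]2C1=O`. The step drawn here, read from left to right, is a 1,3-dipolar cycloaddition of a nitrile oxide to an alkene.

What stands at the ends of the nitrile oxide `[CH:5]#[N+:6][O-:1]`? At one end is C5, which carries a single hydrogen and is joined to N6 by a triple bond. N6 bears the formal plus charge. At the other end is O1, which is bonded to N6 and bears the formal minus charge.

Now look at the partner, `C=CCN1C(=O)[CH:8]=[CH:4]C1=O`. Its double bond, C8-C4, lies in a five-membered imide ring. C8 and C4 each bear one hydrogen, and each is bonded to a carbonyl carbon. The two carbonyl groups flank the ring nitrogen, and that nitrogen carries an allyl group, three carbons long. Does the double bond of the allyl group take part? No: you will find it unchanged in the product as drawn.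

Which bonds must change, then? You join the two molecules at both ends of the nitrile oxide, and two bonds form: C5-C8 and O1-C4. C5-N6 drops to a double bond. C8-C4 drops to a single bond. What becomes of the formal charges? As drawn, N6 and O1 both carry none in the product.

And what is new in the product? You see a five-membered ring made of C5, N6, O1, C4 and C8, fused to the imide ring through C8 and C4, which are now drawn as stereocentres.

Gas phase, electronic energies, barriers from the separated molecules; the geometries come from B3LYP-D3(BJ)/def2-SVP.

+2.3 kcal/mol: by so much this step's barrier moves from B3LYP-D3(BJ)/def2-SVP, 6.3 kcal/mol, to B3LYP-D3(BJ)/def2-TZVP, 8.6 kcal/mol.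

In its class, 1,453 steps computed alike, the same change comes to +2.9 kcal/mol in the median and to between +2.1 kcal/mol and +4.0 kcal/mol in eight of ten: this step lies inside that span.

For a next step of this class computed alike: add the class's median to the barrier at B3LYP-D3(BJ)/def2-SVP and allow for 1.1 kcal/mol: so near the sum came to the barrier at B3LYP-D3(BJ)/def2-TZVP in eight of ten or more of these steps.

On this step itself 6.3 kcal/mol with the median added gives 9.2 kcal/mol, 0.6 kcal/mol from the 8.6 kcal/mol at B3LYP-D3(BJ)/def2-TZVP: within that allowance.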